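Begin with me at the reactant end of the path, and take a good look at what is drawn: `CC(=O)[N-:3]/[N+:5](C)=[N:2]/C(F)F.Cl[C:6]#[CH:8]>>CC(=O)[N:3]1[N:5](C)[N:2](C(F)F)[C:6](Cl)=[CH:8]1`. As drawn, from left to right, this step is a 1,3-dipolar cycloaddition of an azimine to an alkyne. Take the left-hand molecule, `CC(=O)[N-:3]/[N+:5](C)=[N:2]/C(F)F`, on its own. You see a chain of three nitrogens. N3 at one end carries the acetyl group and the formal negative charge. N5 in the middle carries a methyl group and the formal positive charge. N2 at the other end carries the difluoromethyl group, and it is joined to N5 by a double bond. Now the other molecule, `[CH:8]#[C:6]Cl`. C6 bears the chlorine, C8 bears the hydrogen, and a triple bond links the two carbons.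

What has to happen, going by the drawing? N2 must bond to C6, and N3 must bond to C8. Those are two new bonds, and they close a ring of five atoms: N3, N5, N2, C6 and C8. Now read that ring in the product, `CC(=O)[N:3]1[CH:8]=[C:6](Cl)[N:2](C(F)F)[N:5]1C`. N2-N5 drops to a single bond, and C6-C8 is drawn there as a double bond.

So much for the drawing. You need two conventions for walking the path. Energies are given in electronic energy at B3LYP-D3(BJ)/def2-SVP in the gas phase, unless something else is named, and a barrier is counted from the complex of the two partners. Also, charges are IAO charges and bond orders are Wiberg bond orders in the IAO basis.

Keep your eye on N2 and C6, and on N3 and C8. 3% into the stretch of the path in which the bonds change, the electronic energy at B3LYP-D3(BJ)/def2-SVP in the gas phase stands at 9.9 kcal/mol above the complex of the two partners; N2-C6 is 2.58 Å long (bond order 0.06), N3-C8 is 2.56 Å long (0.06). Where does the transition state lie? The transition state lies at 37% of the stretch of the path in which the bonds change. How high is it? The calculation gives a barrier of 16.9 kcal/mol in electronic energy above the complex of the two partners at B3LYP-D3(BJ)/def2-SVP in the gas phase. Next to it stands a barrier of 20.2 kcal/mol in electronic energy above the complex of the two partners at ωB97M-V/def2-TZVP//B3LYP-D3(BJ)/def2-SVP in the gas phase.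

How far have the two forming bonds come at that saddle point, in bond order? The two forming bonds have made 28% of their change in bond order at the transition state, on average: by that measure (under 40% early, over 60% late) it is early; where it lies on the way, in per cent of the stretch, is another measure. Which of the two, N3-C8 or N2-C6, has come further there? N3-C8 and N2-C6 are about equally far along at the transition state. Over the whole stretch, do they change together or one after the other? Along the path N3-C8 and N2-C6 change together. The path has a single stage. And where does each bond reach the middle of its change? N2-C6 reaches half of its change at 54% of the stretch of the path in which the bonds change, and N3-C8 reaches half of its change at 54% of that stretch.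

Now turn to the closing part of the stretch and read N2-C6 and N3-C8 once more. 97% into the stretch of the path in which the bonds change, the electronic energy at B3LYP-D3(BJ)/def2-SVP in the gas phase stands at 37.5 kcal/mol below the complex of the two partners; N2-C6 is 1.54 Å long (bond order 0.96), N3-C8 is 1.51 Å long (0.95). Note that the point at 97% of that stretch is not the path's end: its energy stands 24.8 kcal/mol above the minimum at the product end of the path. For the whole step you have a -62.3 kcal/mol reaction energy in electronic energy between the minima at the two ends of the path at B3LYP-D3(BJ)/def2-SVP in the gas phase.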